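What could the forecaster see, and what not? It could see the drawn structures, the list of bonds that change, and the method; it saw no number. The reactant `C=C1C[N:3](C)[CH:4](C)[NH:8]1` is a five-membered ring in which C4 sits between two nitrogens, N3 and N8, and carries a methyl group and H4. In the product `C=C(C[NH:3]C)/[NH+:8]=[C-:4]/C` the ring is open. C4-N3 breaks, C4-H4 breaks and N3-H4 forms, so H4 moves between two atoms that are directly bonded at the start. As drawn, N8 ends with a positive formal charge and C4 with a negative one.

From this the forecaster reasoned that a hydrogen bridging two atoms that move apart would be costly. It thought the lone pair on N8 and the neighbouring alkene would help the open form by delocalisation, but it expected that help to be limited. The forecaster argued that separated charge without any solvent should make the step strongly uphill. It therefore expected a high barrier and a late transition state. The forecaster pictured C4-H4 as considerably stretched there, and it expected N3-H4 to be close to its final length.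

What has to be known first is the geometry at the saddle point. Where does the hydrogen start? The optimised reactant has C4-H4 measuring 1.11 Å at the reactant end of the path. How far has it moved away from carbon at the top? The saddle point shows C4-H4 measuring 1.22 Å at the transition state. On this distance, the forecast of 1.48 Å for C4-H4 came out 0.26 Å too long. How close has H4 come to nitrogen? The same structure has N3-H4 measuring 1.43 Å, to be set beside N3-H4 measuring 1.02 Å at the product end of the path. The blind forecast of 1.24 Å for N3-H4 at the transition state came out 0.19 Å too short. And the ring bond? It goes from C4-N3 measuring 1.46 Å at the reactant end of the path to C4-N3 measuring 2.46 Å at the transition state.

Lengths alone leave open how far each bond has changed, and for that a convention is needed: the charges are IAO charges and the bond orders are of Wiberg's kind, in the IAO basis, at B3LYP-D3(BJ)/def2-SVP. In these terms C4-N3 has covered 65% of the way to its product bond order at the transition state, while C4-H4 has covered 33% of the way to its product bond order. For the new bond to nitrogen, N3-H4 has covered 32% of the way to its product bond order. Over the whole set, on average the three forming and breaking bonds stand at 44% of their change in bond order. As to where the saddle point lies between the two ends, the blind forecast that the transition state would be late does not hold: the transition state is central.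

How high is all this? A convention again comes before the number: energies are given in electronic energy at ωB97M-V/def2-TZVP//B3LYP-D3(BJ)/def2-SVP in the gas phase, unless something else is named, and a barrier is counted from the minimum at the reactant end of the path. The open form lies at a 41.8 kcal/mol reaction energy in electronic energy between the minima at the two ends of the path at ωB97M-V/def2-TZVP//B3LYP-D3(BJ)/def2-SVP in the gas phase. Does the choice of functional matter for the top? One check gives a barrier in electronic energy above the minimum at the reactant end of the path at M06-2X/def2-TZVP//B3LYP-D3(BJ)/def2-SVP in the gas phase that comes to 73.4 kcal/mol. The reference calculation gives a barrier in electronic energy above the minimum at the reactant end of the path at ωB97M-V/def2-TZVP//B3LYP-D3(BJ)/def2-SVP in the gas phase that comes to 72.6 kcal/mol. Against that figure, the blind forecast of 53.0 kcal/mol for the barrier in electronic energy above the minimum at the reactant end of the path at ωB97M-V/def2-TZVP//B3LYP-D3(BJ)/def2-SVP in the gas phase came out 19.6 kcal/mol too low.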